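How far does the barrier of `C[N:7](C)[O:2][CH2:9]O>>C[N+:7](C)([O-:2])[CH2:9]O` shift between two kinds of calculation on the same geometries, and what should I allow for on the next step of its sort?

C9-N7 has to be made and C9-O2 has to be broken. This step is classed by the bonds that change in it: a carbon-nitrogen bond forms and a carbon-oxygen bond breaks; the other members are steps that start from one molecule, taken from two public data sets and computed anew, that share this pattern. Of a structure only the changing bonds, and which of them have an atom in common, decide on membership; 10 non-hydrogen atoms is the largest member's size.

Now read the reactant from its nitrogen end. N7 is a neutral amine nitrogen bearing two methyl groups, and its third bond goes to O2. O2 is a neutral oxygen with two bonds, one to N7 and one to C9. C9 is a methylene carbon with two hydrogens, and its remaining bond goes to the oxygen of a hydroxyl group. The whole molecule is an open chain: a hydroxylamine derivative whose oxygen bears a hydroxymethyl group. In the step, that hydroxymethyl group passes from O2 to N7, the atom next to it in the chain. In the product, `C[N+:7](C)([O-:2])[CH2:9]O`, C9-N7 is the new bond: N7 now bears C9, O2 and the two methyl groups with a formal positive charge, and O2, joined to N7 alone, bears a formal negative charge. The product is an amine oxide.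

Geometries from B3LYP-D3(BJ)/def2-SVP; on them electronic energies in the gas phase, barriers from the minimum at the reactant end of the path. Between B3LYP-D3(BJ)/def2-SVP and ωB97M-V/def2-TZVP this step's barrier moves by -0.9 kcal/mol: from 69.8 kcal/mol to 68.9 kcal/mol. Its class, 120 steps computed alike, has a median of -0.6 kcal/mol for that change, with eight of ten from -2.1 kcal/mol to +3.6 kcal/mol: this step lies inside that span. Here the allowance outweighs the class's median move, -0.6 kcal/mol; what carries over to a next step computed alike is the barrier at B3LYP-D3(BJ)/def2-SVP plus the class's median, with an allowance of 4.2 kcal/mol, as an estimate of the barrier at ωB97M-V/def2-TZVP: of the steps counted, eight of ten or more bear that out. Taken as it is, this step's barrier at B3LYP-D3(BJ)/def2-SVP misses the one at ωB97M-V/def2-TZVP by 0.9 kcal/mol; adding the median gives 69.2 kcal/mol and leaves 0.3 kcal/mol: within the allowance. This step is itself among the 120 steps counted.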